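Note to self, groups at the reacting atoms first, read off `O=C1CC[N+:5](=[CH2:3])[N-:6]1.N#CC[CH:9]=[CH2:1]>>N#CC[C@@H:9]1[N:6]2C(=O)CC[N:5]2[CH2:3][CH2:1]1`: N6 carries the negative formal charge and sits next to a carbonyl carbon, N5 carries the positive formal charge and holds the methylene carbon C3, C9 of the alkene bears a cyanomethyl group, and C1 is a plain methylene end. The step drawn here, read from left to right, is a 1,3-dipolar cycloaddition of an azomethine imine to an alkene. The azomethine imine `[CH2:3]=[N+:5]1CCC(=O)[N-:6]1` is a five-membered ring of two nitrogens, two methylene groups and a carbonyl carbon, with one further methylene outside the ring. The alkene `[CH2:1]=[CH:9]CC#N` is an open chain of a vinyl group, one methylene and a cyano group. The product `N#CC[C@H:9]1[CH2:1][CH2:3][N:5]2CCC(=O)[N:6]12` is a single molecule of two five-membered rings that share both nitrogens. On the product side two bonds are new: C3-C1 forms, and N6-C9 forms. What is gone is the double-bond character of two links: C3-N5 drops to a single bond, and C1-C9 drops to a single bond. Both formal charges are gone as well, with N5 and N6 each holding three single bonds. C9 is now a stereocentre. A reaction energy is the difference between the separate, relaxed molecules of the two sides; both levels are run on one set of geometries, from B3LYP-D3(BJ)/def2-SVP; electronic energies in the gas phase are used throughout. This step's reaction energy is -46.9 kcal/mol at B3LYP-D3(BJ)/def2-SVP and -48.4 kcal/mol at ωB97M-V/def2-TZVP; the shift is -1.5 kcal/mol. Among the 494 steps counted for this class, the shift has a median of -2.0 kcal/mol, eight of ten from -2.9 kcal/mol to -0.6 kcal/mol; among those counted, this step lies inside that span. With a further step of this class in hand, the reaction energy at ωB97M-V/def2-TZVP is estimated as the one at B3LYP-D3(BJ)/def2-SVP less 2.0 kcal/mol, allowing 1.4 kcal/mol, that span's farthest reach from its median; what the margin covers is the shift's spread among the counted steps, not the error of either level; in this class the margin exceeds half of the median shift (1.4 kcal/mol against 2.0 kcal/mol): eight of ten counted steps shift the same way, by anything from -2.9 kcal/mol to -0.6 kcal/mol, so the rule gives the direction rather than the size. Applied to this step, the rule turns -46.9 kcal/mol into -48.9 kcal/mol (less 2.0 kcal/mol); the calculation at ωB97M-V/def2-TZVP has -48.4 kcal/mol, 0.5 kcal/mol away, inside the margin; the rule aside, 1.5 kcal/mol separates the value at B3LYP-D3(BJ)/def2-SVP from the value at ωB97M-V/def2-TZVP.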